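Look at the ring in `C=[c:3]1[c:8](=O)[nH][nH:9][c:2]1=C` and take stock of what sits on the reacting atoms. It is a ring of five atoms. C2 and C3 are neighbours, and each carries an exocyclic methylene group. C8 is the carbonyl carbon, bonded to C3 on one side and to a ring nitrogen on the other. That nitrogen is bonded to N9, and N9 is bonded to C2. The products are `C=[C:3]=[C:2]=C` and `O=[C:8]1N[NH:9]1`. What has to happen? C8-C3 breaks, N9-C2 breaks, and N9-C8 forms, which leaves the carbonyl carbon and both nitrogens in a ring of three atoms and sets the four carbons free as a chain. The reacting atoms C2, C3, C8 and N9 form a ring of four atoms at the transition state.

What would you expect from the structures alone? A forecaster who saw no number reasoned as follows. The forecaster judged both products unusual and the reactant a stabilised conjugated ring, so the transition state should lie close to the products. The forecaster reasoned that the methylene group on C3 would let C3 give up its bond to C8 at the outset. It expected the nitrogen-carbon bond to go next, and the closure of the small ring was expected to trail. The forecaster argued that bond breaking would be largely done when bond making set in, so the path should show a fragmentation stage and a closure stage. With two bonds to break, the forecaster expected a very high barrier.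

Now walk along the computed path. Two conventions come in here: barriers are counted from the minimum at the reactant end of the path; unless something else is named they are given in electronic energy, in the gas phase, at B3LYP-D3(BJ)/def2-SVP; and by bond order is meant the Wiberg bond order in the IAO basis, by charge the IAO charge.

Where do the three bonds stand at the start of the stretch? In the calculation, at 1% of the stretch of the path in which the bonds change the electronic energy at B3LYP-D3(BJ)/def2-SVP in the gas phase is 43.4 kcal/mol above the minimum at the reactant end of the path, with N9-C8 at 1.97 Å (bond order 0.12), C8-C3 at 1.52 Å (0.94), N9-C2 at 1.43 Å (1.04). Keep your eye on the distance between N9 and C8 as you go on, and on the two bonds of the old ring.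

Which of the three reaches its midpoint where? For the new bond, N9-C8 reaches half of its change at 39% of the stretch of the path in which the bonds change. For the bond from nitrogen to the carbon chain, N9-C2 reaches half of its change at 47% of that stretch. For the carbon-carbon bond, C8-C3 reaches half of its change at 73% of that stretch. On the sequence of ring opening and closure, the blind forecast that C8-C3 would change before N9-C8 along the path does not hold: along the path N9-C8 changes before C8-C3. Among the two breaking bonds, along the path N9-C2 changes before C8-C3. So the forecaster's guess that C8-C3 would break before N9-C2 does not hold either. The blind forecast that the path would run in two stages does not hold: the path runs in one stage.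

Where is the top? The optimised saddle point is found here: the transition state lies at 66% of the stretch of the path in which the bonds change. Look at all three bonds there: at 66% of the stretch of the path in which the bonds change the electronic energy at B3LYP-D3(BJ)/def2-SVP in the gas phase is 119.5 kcal/mol above the minimum at the reactant end of the path, with N9-C8 at 1.50 Å (bond order 0.79), C8-C3 at 1.71 Å (0.62), N9-C2 at 2.32 Å (0.17). As to its position, the blind forecast that the transition state would be late holds: judged by how far the bond changes have come, the transition state is late.

How high is it? The path's own top amounts to a barrier of 119.5 kcal/mol in electronic energy above the minimum at the reactant end of the path at B3LYP-D3(BJ)/def2-SVP in the gas phase. A single-point energy on the same geometries yields a barrier of 121.1 kcal/mol in electronic energy above the minimum at the reactant end of the path at ωB97M-V/def2-TZVP//B3LYP-D3(BJ)/def2-SVP in the gas phase. For the height, the blind forecast of 70.0 kcal/mol for the barrier in electronic energy above the minimum at the reactant end of the path at B3LYP-D3(BJ)/def2-SVP in the gas phase lies 49.5 kcal/mol under the calculated value.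

And what does the molecule look like where the bond changes end? There the two fragments are told apart by their distances: at 100% of the stretch of the path in which the bonds change the electronic energy at B3LYP-D3(BJ)/def2-SVP in the gas phase is 99.5 kcal/mol above the minimum at the reactant end of the path, with N9-C8 at 1.40 Å (bond order 0.97), C8-C3 at 2.27 Å (0.10), N9-C2 at 2.63 Å (0.01).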